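`CNC(C)(C)[CH2:7][OH:4]`

Which bonds among C7, O4, H7 and H4 have to be made and broken in `CNC(C)(C)[CH2:7][OH:4]>>CNC(C)(C)[CH:7]=[O:4].[H][H]`? Sorted by what happens to the bonds, this step stands with steps that start from one molecule, from two public data sets, recomputed alike, in which likewise a hydrogen-hydrogen bond forms, a carbon-hydrogen bond breaks, a hydrogen-oxygen bond breaks and a carbon-oxygen single bond becomes a double bond. The class takes in which changing bonds share an atom and leaves out all else in a structure; in size the members go up to 9 non-hydrogen atoms.

What is the starting molecule? The reactant `CNC(C)(C)[CH2:7][OH:4]` is an amino alcohol. Its hydroxyl group stands on a methylene carbon, C7, and C7 is joined to a carbon that bears two methyl groups and a methylamino group. The nitrogen of that group carries a methyl group and one hydrogen.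

What sits at the reacting atoms? C7 bears O4, two hydrogens, one of them H7, and the carbon with the two methyl groups. O4 bears C7 and H4.

Where do the two hydrogens of the new molecule come from? They come from neighbouring atoms, H7 from C7 and H4 from O4. C7-H7 breaks, O4-H4 breaks and H4-H7 forms, while C7-O4 rises to a double bond, all in the same step.

What shape do the reacting atoms take at the saddle point? There C7, O4, H4 and H7 form a ring of four atoms.

What comes out? Two molecules: the aldehyde `CNC(C)(C)[CH:7]=[O:4]` and molecular hydrogen, `[H][H]`. New in the aldehyde is the carbonyl group, in which C7 bears one hydrogen and O4 bears none.

On geometries from B3LYP-D3(BJ)/def2-SVP throughout: electronic energies in the gas phase, with barriers from the minimum at the reactant end of the path. Between B3LYP-D3(BJ)/def2-SVP and ωB97M-V/def2-TZVP this step's barrier moves by +2.2 kcal/mol: from 87.4 kcal/mol to 89.6 kcal/mol. That move has a median of +2.6 kcal/mol in its class (106 steps computed alike) and runs from +1.9 kcal/mol to +5.4 kcal/mol in eight of ten: this step lies inside that span. A median move of +2.6 kcal/mol is less than the scatter around it: the allowance counts for more than the median; what carries over to a next step computed alike is the barrier at B3LYP-D3(BJ)/def2-SVP plus the class's median, with an allowance of 2.8 kcal/mol, as an estimate of the barrier at ωB97M-V/def2-TZVP: the sum lay that near in eight of ten or more of the steps counted. This step's own barriers, 87.4 kcal/mol at B3LYP-D3(BJ)/def2-SVP and 89.6 kcal/mol at ωB97M-V/def2-TZVP, differ by 2.2 kcal/mol; once the median is added the distance is 0.4 kcal/mol (the sum: 90.0 kcal/mol): within the allowance. This step is itself among the 106 steps counted.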